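As drawn in `CO[C:6](C)=[C:8]=O.COC(C[CH:4]=[O:2])OC>>COC(C[C@@H:4]1[C@@:6](C)(OC)[C:8](=O)[O:2]1)OC`, C6 carries a methyl group and a methoxy group, and its double-bonded neighbour C8 carries a doubly bonded oxygen; C4 carries a hydrogen and a methylene group, whose other neighbour is a carbon bearing two methoxy groups and a hydrogen. As drawn, from left to right, this step is a [2+2] cycloaddition of a ketene with a carbonyl compound to a beta-lactone. The ketene is `CO[C:6](C)=[C:8]=O`, with cumulated double bonds running from C6 through C8 to the oxygen on C8. The carbonyl compound is `COC(C[CH:4]=[O:2])OC`, an aldehyde in which C4 is double-bonded to O2. The product, `COC(C[C@H:4]1[O:2][C:8](=O)[C@:6]1(C)OC)OC`, is one molecule with a ring of four atoms. On the product side, C6-C4 is a new bond, joining the carbon that bears the methyl and methoxy groups to the former aldehyde carbon, and C8-O2 is a new bond, joining the central ketene carbon to the former aldehyde oxygen. C6-C8 drops to a single bond, and C4-O2 drops to a single bond. C4 and C6 are drawn with a defined configuration in the product, and neither has one in the reactants. The energies are electronic, in the gas phase; a reaction energy is the difference between the separate, relaxed molecules of the two sides; only the level of the energy changes: the geometries are those of B3LYP-D3(BJ)/def2-SVP. The reaction energy of this step is -36.1 kcal/mol at B3LYP/def2-SVP, -43.2 kcal/mol at B3LYP-D3(BJ)/def2-SVP: a shift of -7.1 kcal/mol. Over 383 counted steps of this class, the median shift is -5.6 kcal/mol and eight of ten fall between -7.2 kcal/mol and -4.3 kcal/mol; this step is among those counted and lies inside that span. As to a further step of the class, take 5.6 kcal/mol off the value at B3LYP/def2-SVP, and the result estimates its reaction energy at B3LYP-D3(BJ)/def2-SVP, give or take 1.6 kcal/mol (how far the span above reaches from its median); such a margin covers the move from one level to the other and says nothing of the error left at the second. This step by the rule: -36.1 kcal/mol less 5.6 kcal/mol comes to -41.7 kcal/mol; the calculation at B3LYP-D3(BJ)/def2-SVP has -43.2 kcal/mol, a gap of 1.5 kcal/mol, inside the margin.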